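Start with what sits on the reacting carbons in `C[Si](C)(C)O/[CH:4]=[CH:2]/[CH:9]=[CH2:1].N#C[C:3]#[CH:7]>>C[Si](C)(C)O[C@H:4]1[CH:2]=[CH:9][CH2:1][C:3](C#N)=[CH:7]1`. On the four-carbon chain, C4 carries the oxygen of the trimethylsilyloxy group, and C1 at the other end is a bare methylene end. On the alkyne, C3 carries the cyano group and C7 carries a hydrogen. Two bonds form, C1-C3 and C4-C7, and the product has a six-membered ring. C9-C2 rises to a double bond, while C1-C9 and C2-C4 each drop to a single bond. C3-C7 is a triple bond on the left and a double bond on the right.

As drawn, from left to right, this step is a Diels-Alder reaction with an alkyne as the dienophile.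

Anyone planning this step has two questions. How high is the barrier to joining these carbons? And how much does that number depend on the level of theory chosen?

The saddle point and the minima on both sides were optimised at B3LYP-D3(BJ)/def2-SVP, and each other level here is a single point on those structures. Energies are given in electronic energy at B3LYP-D3(BJ)/def2-SVP in the gas phase and a barrier is counted from the separated molecules, unless something else is named. For this pair of molecules, the calculation arrives at a barrier that comes to 12.8 kcal/mol in electronic energy above the separated molecules at B3LYP-D3(BJ)/def2-SVP in the gas phase. The ring closure comes with a reaction energy of -62.8 kcal/mol in electronic energy between the separate, relaxed molecules of the two sides at B3LYP-D3(BJ)/def2-SVP in the gas phase.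

Now take one functional through three basis sets, beginning with M06-2X/6-31G(d). Here the step has a barrier that comes to 15.1 kcal/mol in electronic energy above the separated molecules at M06-2X/6-31G(d)//B3LYP-D3(BJ)/def2-SVP in the gas phase. Going from B3LYP-D3(BJ)/def2-SVP to M06-2X/6-31G(d)//B3LYP-D3(BJ)/def2-SVP, in electronic energy in the gas phase, raises the barrier, counted from the separated molecules, by 2.3 kcal/mol. The same single point yields a reaction energy of -67.4 kcal/mol in electronic energy between the separate, relaxed molecules of the two sides at M06-2X/6-31G(d)//B3LYP-D3(BJ)/def2-SVP in the gas phase.

What does the next basis set give? The answer is a barrier that comes to 16.6 kcal/mol in electronic energy above the separated molecules at M06-2X/6-311+G(d,p)//B3LYP-D3(BJ)/def2-SVP in the gas phase. Going from B3LYP-D3(BJ)/def2-SVP to M06-2X/6-311+G(d,p)//B3LYP-D3(BJ)/def2-SVP, in electronic energy in the gas phase, raises the barrier, counted from the separated molecules, by 3.8 kcal/mol. Beside it stands a reaction energy of -62.5 kcal/mol in electronic energy between the separate, relaxed molecules of the two sides at M06-2X/6-311+G(d,p)//B3LYP-D3(BJ)/def2-SVP in the gas phase.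

The third basis set brings a barrier that comes to 17.9 kcal/mol in electronic energy above the separated molecules at M06-2X/def2-TZVP//B3LYP-D3(BJ)/def2-SVP in the gas phase. Going from B3LYP-D3(BJ)/def2-SVP to M06-2X/def2-TZVP//B3LYP-D3(BJ)/def2-SVP, in electronic energy in the gas phase, raises the barrier, counted from the separated molecules, by 5.1 kcal/mol. The two sides of the reaction are then separated by a reaction energy of -60.9 kcal/mol in electronic energy between the separate, relaxed molecules of the two sides at M06-2X/def2-TZVP//B3LYP-D3(BJ)/def2-SVP in the gas phase.

A second functional remains, on the basis set of the geometry's own level. For the same structures, it yields a barrier that comes to 17.0 kcal/mol in electronic energy above the separated molecules at ωB97X-D/def2-SVP//B3LYP-D3(BJ)/def2-SVP in the gas phase. Going from B3LYP-D3(BJ)/def2-SVP to ωB97X-D/def2-SVP//B3LYP-D3(BJ)/def2-SVP, in electronic energy in the gas phase, raises the barrier, counted from the separated molecules, by 4.2 kcal/mol. Its figure for the whole step is a reaction energy of -69.6 kcal/mol in electronic energy between the separate, relaxed molecules of the two sides at ωB97X-D/def2-SVP//B3LYP-D3(BJ)/def2-SVP in the gas phase.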